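On seeing `C=[C:6](C)[CH:4](C(C)(C)C)[CH2:2][NH2:7]>>C=[C:6](C)[NH2:7].CC(C)(C)[CH:4]=[CH2:2]`, the forecaster thought of a four-center fragmentation. Let us read that off the board slowly. The amine nitrogen N7 is bonded to C2, C2 to C4, and C4 to C6. C4 also carries the tert-butyl group, and C6 carries a methyl and the terminal methylene. On the right we have two molecules: one with N7 now on C6, the other with C2 and C4 joined by a double bond. So C6-N7 forms, C4-C6 breaks, C2-N7 breaks, and C4-C2 rises to a double bond. The atoms N7, C2, C4 and C6 make up the reacting ring.

The forecaster reasoned that all of this would happen in one concerted event. It argued that a ring of only four atoms would force a nearly rectangular geometry with poor orbital overlap. It expected a shift of a heavy group like this to be costly, with a barrier above that of a hydrogen-transfer retro-ene. In the forecaster's view the substituents should do little to help. It judged that C6 would have to bind C4 and N7 partially at once and would get no allylic relief. The forecaster pictured a balanced transition state, central along the path. It reasoned that the two nitrogen-carbon distances would be close to each other, with the breaking C2-N7 slightly longer than the forming C6-N7.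

We turn to the calculation, and we fix the convention on the board: barriers are counted from the minimum at the reactant end of the path; unless something else is named they are given in electronic energy, in the gas phase, at ωB97M-V/def2-TZVP//B3LYP-D3(BJ)/def2-SVP. For the climb, the calculation has a barrier of 74.3 kcal/mol in electronic energy above the minimum at the reactant end of the path at ωB97M-V/def2-TZVP//B3LYP-D3(BJ)/def2-SVP in the gas phase. The blind forecast of 72.0 kcal/mol for the barrier in electronic energy above the minimum at the reactant end of the path at ωB97M-V/def2-TZVP//B3LYP-D3(BJ)/def2-SVP in the gas phase came out 2.3 kcal/mol too low. Across the whole step it gives a reaction energy of 6.0 kcal/mol in electronic energy between the minima at the two ends of the path at ωB97M-V/def2-TZVP//B3LYP-D3(BJ)/def2-SVP in the gas phase.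

Now the ring itself. The bond N7 must give up starts as C2-N7 at 1.46 Å at the reactant end of the path and passes through C2-N7 at 1.62 Å at the transition state. The forecast of 2.05 Å for C2-N7 came out 0.43 Å too long. The bond N7 is making ends as C6-N7 at 1.40 Å at the product end of the path and passes through C6-N7 at 1.51 Å at the transition state. The forecast of 1.95 Å for C6-N7 came out 0.44 Å too long. The carbon-carbon link in the ring begins as C4-C6 at 1.53 Å at the reactant end of the path and passes through C4-C6 at 2.28 Å at the transition state.

Charge is the next thing to put on the board, once we say what it means. Charges are IAO charges and bond orders are Wiberg bond orders in the IAO basis, at B3LYP-D3(BJ)/def2-SVP. At nitrogen we set N7 with a charge of -0.55 e at the reactant end of the path beside N7 with a charge of -0.25 e at the transition state. The atom carrying the tert-butyl group gives C4 with a charge of -0.11 e at the reactant end of the path beside C4 with a charge of -0.37 e at the transition state.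

Now the bond orders across the ring: we read C6-N7 with a bond order of 0.90 and C2-N7 with a bond order of 0.75. The carbon skeleton offers C4-C6 with a bond order of 0.32 and C4-C2 with a bond order of 1.15. How far has each bond come? C6-N7 has made 79% of its change in bond order, and C4-C6 has made 68% of its change in bond order. C2-N7 has made 27% of its change in bond order. The calculation also has a synchronicity of 0.73 at the transition state. What, then, is the look of the transition state? The three forming and breaking bonds have made 58% of their change in bond order on average at the transition state, and the blind forecast that the transition state would be central holds: the saddle point is central.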